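At the reactant end of the path, before any bond has started to change, every atom of the step still belongs to one molecule, and the reaction as drawn is `COC(OC)[C:4]1=[CH:2][C:3](=[O:6])[C:7](=[O:5])[O:9]1>>COC(OC)[C:4]([CH:2]=[C:3]=[O:6])=[O:9].[C-:7]#[O+:5]`.

As drawn, from left to right, this step is a loss of carbon monoxide from a furan-2,3-dione to an alpha-oxoketene.

The reactant is `COC(OC)[C:4]1=[CH:2][C:3](=[O:6])[C:7](=[O:5])[O:9]1`. Its ring has five atoms, which run O9, C4, C2, C3, C7 and back to O9. O9 is the one oxygen in the ring, and single bonds join it to C4 and to C7. C4 and C2 share the one carbon-carbon double bond of the ring. C3 and C7 are neighbouring carbonyl carbons: O6 stands outside the ring on C3, and O5 stands outside the ring on C7. C2 bears one hydrogen, the only hydrogen on a ring atom. C4 bears the only substituent of the ring, a dimethoxymethyl group, whose central carbon carries one hydrogen and two methoxy groups. That group is attached next to O9 on one side of C4 and next to C2 on the other. C7 bears nothing beyond its three neighbours O9, C3 and O5, and C3 bears nothing beyond C2, C7 and O6.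

Two bonds break, O9-C7 and C7-C3, and they are the two ring bonds at C7. Their loss releases C7 and O5 as `[C-:7]#[O+:5]`, where C7-O5 rises to a triple bond. What remains of the ring is an open chain of four heavy atoms, `COC(OC)[C:4]([CH:2]=[C:3]=[O:6])=[O:9]`, running O9, C4, C2, C3, with O6 at its end. In that chain O9-C4 rises to a double bond, so C4 becomes a ketone carbon. C2-C4 drops to a single bond, and C3-C2 rises to a double bond, so C2, C3 and O6 make up the ketene unit. The dimethoxymethyl group stays on C4 and the hydrogen stays on C2. Neither product holds a bond between two atoms that were unbonded in the reactant. One molecule enters the step and two leave it.

At B3LYP-D3(BJ)/def2-SVP in the gas phase: electronic energies, counted from the minimum at the reactant end of the path; a bond's progress is the share made of its change in Wiberg bond order between the path's two ends.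

This step's barrier is 25.7 kcal/mol and its reaction energy +15.8 kcal/mol.

At the saddle point O9-C7 measures 2.05 Å (bond order 0.26) and C7-C3 measures 2.04 Å (bond order 0.39).

The 158 steps of its class, computed alike, have a median of 69% for how far the two breaking bonds have come at the saddle point, and eight of ten lie between 65% and 74%; here it is 65% on the mean: this step lies at the lower edge of that span, within a point of its end.

Cut in two at their median reaction energy, +18.8 kcal/mol, these steps part so: the less uphill half has its saddle points at a median of 67%, the other half at 72%: in this class the bonds have come less far at the saddle points of the less uphill steps; this step is of the less uphill half.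

The 87 classes computed alike, cut in three by their median reaction energies: in the most downhill third (-107.9 kcal/mol to -31.5 kcal/mol) the classes' saddle points lie at a median of 27%, in the middle third at 39%, in the third at the uphill end (-9.5 kcal/mol to +39.7 kcal/mol) at 51%; this step's class, at +18.8 kcal/mol, is of the last third; for related steps textbooks know this direction, the more downhill the earlier the saddle point, as the Hammond postulate.

Over the steps of this step's class the bond in O9-C7's place is the further along at the saddle point in 78 of every 100, the one in C7-C3's place in 0; in 22 the two are level or no call can be made; in this step O9-C7 is the further along.

In this step's class the bonds have come within 5 points of the class's median in eight of ten or more of the steps: so much to allow for on a next step of the class; less far the less uphill that next step is.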